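Start with what you can see in the drawings. `C[c:6]1[n:3][n:11][cH:9][n:2][n:8]1` is a ring of six atoms, four of them nitrogen. Its two ring carbons are the reacting atoms: C6 carries a methyl group and C9 carries a hydrogen. Now look at `[CH2:10]=[C:1](C)S(C)(=O)=O`. C1 carries a methyl group and the methylsulfonyl group, and C10 is a bare methylene end.

What has to change? Two new bonds form, C6-C10 and C9-C1. C10-C1 drops to a single bond, while N8-N2 and N3-N11 each rise to a double bond. In the product, `C[C@:1]1(S(C)(=O)=O)[CH2:10][C@:6]2(C)[N:3]=[N:11][C@H:9]1[N:2]=[N:8]2`, C6 and C9 are linked by three bridges of two atoms each.

So you have one saddle point between these structures. How high is its barrier? From where do you count it? And what happens to the number when you change the level of theory on the same geometries?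

Let's fix the convention: energies are given in electronic energy at ωB97M-V/def2-TZVP//B3LYP-D3(BJ)/def2-SVP in the gas phase, unless something else is named, and a barrier is counted from the separated molecules. For this step, the calculation gives a barrier of 16.3 kcal/mol in electronic energy above the separated molecules at ωB97M-V/def2-TZVP//B3LYP-D3(BJ)/def2-SVP in the gas phase.

But the separated molecules are one possible starting point. From the second one, you get a barrier of 21.8 kcal/mol in electronic energy above the complex of the two partners at ωB97M-V/def2-TZVP//B3LYP-D3(BJ)/def2-SVP in the gas phase. How far apart do the two zeros lie? Counted from the complex of the two partners the barrier in electronic energy at B3LYP-D3(BJ)/def2-SVP in the gas phase is 9.3 kcal/mol higher than counted from the separated molecules. Keep basis-set superposition in mind: with a double-zeta basis, partners that sit close use each other's basis functions, so the complex and the saddle point both come out a few kcal/mol too low relative to the separated molecules.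

Now go back to the separated molecules, keep every geometry, and change only the method of the energy. Side by side, the barrier in electronic energy above the separated molecules in the gas phase, always with the saddle point and the minima on both sides as optimised at B3LYP-D3(BJ)/def2-SVP, comes to 9.8 kcal/mol at B3LYP-D3(BJ)/def2-SVP, 23.6 kcal/mol at B3LYP/6-31G(d), 12.6 kcal/mol at M06-2X/6-311+G(d,p), 19.3 kcal/mol at ωB97X-D/def2-TZVP and 16.3 kcal/mol at ωB97M-V/def2-TZVP.

What is the shift against the level of the geometries themselves? Take the levels in the same sequence. For the first, in electronic energy in the gas phase, the change from B3LYP-D3(BJ)/def2-SVP to B3LYP/6-31G(d)//B3LYP-D3(BJ)/def2-SVP raises the barrier, counted from the separated molecules, by 13.8 kcal/mol. Next, in electronic energy in the gas phase, the change from B3LYP-D3(BJ)/def2-SVP to M06-2X/6-311+G(d,p)//B3LYP-D3(BJ)/def2-SVP raises the barrier, counted from the separated molecules, by 2.8 kcal/mol. Finally, in electronic energy in the gas phase, the change from B3LYP-D3(BJ)/def2-SVP to ωB97X-D/def2-TZVP//B3LYP-D3(BJ)/def2-SVP raises the barrier, counted from the separated molecules, by 9.5 kcal/mol.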